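`CC(C)(C)O[C:7]1=[C:3](C)[O:4][C:8](=[O:5])[C:1]1=[O:6]`

Take the two bonds that have to be broken, O4-C8 and C8-C1, and find them in the reaction as drawn: `CC(C)(C)O[C:7]1=[C:3](C)[O:4][C:8](=[O:5])[C:1]1=[O:6]>>CC(C)(C)O[C:7]([C:3](C)=[O:4])=[C:1]=[O:6].[C-:8]#[O+:5]`. The step drawn here, read from left to right, is a loss of carbon monoxide from a furan-2,3-dione to an alpha-oxoketene.

What stands on the left? One molecule, `C[C:3]1=[C:7](OC(C)(C)C)[C:1](=[O:6])[C:8](=[O:5])[O:4]1`, a five-membered ring of four carbons and one oxygen. C8 carries O5 as a carbonyl oxygen and stands between O4 and C1 in that ring. C1 carries O6 as a second carbonyl oxygen, and the ring's double bond is C7-C3.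

And on the right? Two molecules. One is `[C-:8]#[O+:5]`, carbon and oxygen alone, C8 and O5, drawn with a triple bond, a formal negative charge on C8 and a formal positive charge on O5. The other is `C[C:3](=[O:4])[C:7](=[C:1]=[O:6])OC(C)(C)C`, an open chain in which O4 has stayed on C3 and C1 has stayed on C7.

Which pairs of atoms are newly joined? None: every bond on the right links atoms already linked on the left. What changes is the order of bonds that survive. O4-C3 rises to a double bond. C8-O5 rises to a triple bond. C1-C7 rises to a double bond, giving C1 double bonds to both C7 and O6. C7-C3 drops to a single bond. What sits on the reacting carbons? C3 bears a methyl group, and C7 bears a tert-butoxy group through its ether oxygen.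

In this class one molecule becomes two; the two reaction energies told here are taken between the separate, relaxed molecules of the two sides, as the product side's energy less the reactant side's; the level is B3LYP-D3(BJ)/def2-SVP in the gas phase, for geometries and harmonic frequencies too. This step has an electronic reaction energy of 28.7 kcal/mol; with zero-point energy it stands at 24.2 kcal/mol: a correction of -4.5 kcal/mol. Every vibration keeps some energy even at absolute zero, its zero-point energy; where one molecule splits, some of its vibrations turn into translation and rotation of the two parts, which takes from the product side's zero-point energy. For the 8,144 computed steps of whatever class in which one molecule becomes two, the largest with 24 non-hydrogen atoms, the middle one of the corrections is -3.8 kcal/mol; four in five stay between -5.0 kcal/mol and -2.4 kcal/mol; for a step whose class is not counted, that gives: electronic reaction energy less 3.8 kcal/mol, margin 1.4 kcal/mol. For the 350 steps counted in this class alone the correction has a median of -4.3 kcal/mol and spans -4.5 kcal/mol to -3.9 kcal/mol in four cases of five; this step's own correction lies at the lower end of that range. Knowing the class sharpens the estimate: take 4.3 kcal/mol off the electronic reaction energy of a further step to reach the one with zero-point energy, margin 0.4 kcal/mol, that range's farthest reach from its median; both margins are on the correction between the two kinds of energy, neither on the level's own error. The coarser rule, worked on this step, gives 24.9 kcal/mol where the calculation has 24.2 kcal/mol: 0.7 kcal/mol apart, inside the coarser rule's margin of 1.4 kcal/mol. Worked with the class's median, 28.7 kcal/mol less 4.3 kcal/mol comes to 24.4 kcal/mol, 0.2 kcal/mol from the computed 24.2 kcal/mol, inside the class's margin of 0.4 kcal/mol; the nearer estimate is the class's. B3LYP-D3(BJ)/def2-SVP puts this step's electronic reaction energy too high: on the same geometries ωB97M-V/def2-TZVP gives +20.3 kcal/mol.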